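As drawn, `[H]/N=[CH:9]/[O:1][C:5](C)=O` has O1 as a bridge between two carbon atoms. On one side stands C9, which is double-bonded to a nitrogen that carries a hydrogen, and which bears H9. On the other side stands C5, an acyl carbon with a methyl group and a carbonyl oxygen of its own.

What must happen to reach `C[CH:5]=O` and `N=[C:9]=[O:1]`? H9 leaves C9 and ends on C5: C9-H9 breaks and C5-H9 forms. In the same step the bridge is cut on the acyl side: C5-O1 breaks. O1 stays with C9, and O1-C9 rises to a double bond. One fragment is then an aldehyde, the other a chain of nitrogen, C9 and O1 with two double bonds.

Which atoms take part at the saddle point? H9, C9, O1 and C5 are the reacting atoms, and at the transition state they form a ring of four atoms. The saddle point and the minima on both sides of it were optimised at B3LYP-D3(BJ)/def2-SVP in the gas phase; every other level named below is a single point on those geometries.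

How high is the climb to this ring, and how does the number depend on the level at which it is evaluated? A convention is needed before any energy is named: what follows is electronic energy at B3LYP-D3(BJ)/def2-SVP in the gas phase wherever nothing else is named, with each barrier counted from the minimum at the reactant end of the path.

What does leaving out the dispersion correction, with the basis set kept, do to the barrier? In the calculation, set against B3LYP-D3(BJ)/def2-SVP, B3LYP/def2-SVP//B3LYP-D3(BJ)/def2-SVP moves the barrier, counted from the minimum at the reactant end of the path, by 0.8 kcal/mol, which counts as about the same, both in electronic energy in the gas phase.

What comes of going to another level with the triple-zeta basis set? Here, set against B3LYP-D3(BJ)/def2-SVP, M06-2X/def2-TZVP//B3LYP-D3(BJ)/def2-SVP raises the barrier, counted from the minimum at the reactant end of the path, by 6.5 kcal/mol, both in electronic energy in the gas phase.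

And the third of the single-point levels? For that one, set against B3LYP-D3(BJ)/def2-SVP, ωB97M-V/def2-TZVP//B3LYP-D3(BJ)/def2-SVP raises the barrier, counted from the minimum at the reactant end of the path, by 4.4 kcal/mol, both in electronic energy in the gas phase.

With the shifts told, which barriers stand behind them, in the same order of levels? Computed for this hydrogen transfer, on the geometries optimised at B3LYP-D3(BJ)/def2-SVP, the saddle point's and those of the minima on both sides, the barrier in electronic energy above the minimum at the reactant end of the path in the gas phase comes to 60.7 kcal/mol at B3LYP-D3(BJ)/def2-SVP, 61.5 kcal/mol at B3LYP/def2-SVP, 67.2 kcal/mol at M06-2X/def2-TZVP and 65.1 kcal/mol at ωB97M-V/def2-TZVP.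

Where do the products lie against the reactant? At the geometry's own level the calculation finds a 0.1 kcal/mol reaction energy in electronic energy between the minima at the two ends of the path at B3LYP-D3(BJ)/def2-SVP in the gas phase. With the dispersion term left out there is a -1.0 kcal/mol reaction energy in electronic energy between the minima at the two ends of the path at B3LYP/def2-SVP//B3LYP-D3(BJ)/def2-SVP in the gas phase. The next single point yields a 3.1 kcal/mol reaction energy in electronic energy between the minima at the two ends of the path at M06-2X/def2-TZVP//B3LYP-D3(BJ)/def2-SVP in the gas phase. The remaining one comes out as a 2.2 kcal/mol reaction energy in electronic energy between the minima at the two ends of the path at ωB97M-V/def2-TZVP//B3LYP-D3(BJ)/def2-SVP in the gas phase.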